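`Br[C:9]([CH:1]=[CH2:4])=[CH2:5].Cc1ccc(C[CH:3]=[O:6])cc1`

Bromine sits on C9 in `Br[C:9]([CH:1]=[CH2:4])=[CH2:5].Cc1ccc(C[CH:3]=[O:6])cc1>>Cc1ccc(C[C@@H:3]2[CH2:5][C:9](Br)=[CH:1][CH2:4][O:6]2)cc1`. C9 is bonded to the methylene end C5 and to C1, a carbon with one hydrogen that carries the other methylene end, C4. The aldehyde carbon C3 bears O6, one hydrogen and a methylene group. That methylene group links C3 to a benzene ring with a methyl group at the opposite ring position.

Which bonds must change to reach the product? C5-C3 forms, and C4-O6 forms. The drawn product has a ring of six atoms: C3, C5, C9, C1, C4 and O6. C9-C1 rises to a double bond. C5-C9 and C1-C4 each drop to a single bond, and C3-O6 drops to a single bond. Bromine stays on C9.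

As drawn, from left to right, this step is a hetero-Diels-Alder reaction of a diene with a heterodienophile.

Where does the geometry come from? The saddle point and the minima on both sides were optimised at B3LYP-D3(BJ)/def2-SVP, and each further level below is a single point on those structures. At the saddle point the reacting atoms form a ring of six atoms, and the transition state is exo.

How high is the barrier on these structures, and how far does the number differ from level to level? Energies are given in electronic energy at B3LYP-D3(BJ)/def2-SVP in the gas phase and a barrier is counted from the separated molecules, unless something else is named. The calculation gives a 17.5 kcal/mol barrier at B3LYP-D3(BJ)/def2-SVP in the gas phase, in electronic energy, above the separated molecules. For the step as a whole there is a -29.6 kcal/mol reaction energy at B3LYP-D3(BJ)/def2-SVP in the gas phase, in electronic energy, between the separate, relaxed molecules of the two sides.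

What does B3LYP/def2-SVP give? Its result for the saddle point is a 26.9 kcal/mol barrier at B3LYP/def2-SVP//B3LYP-D3(BJ)/def2-SVP in the gas phase, in electronic energy, above the separated molecules. Between the two sides stands a -22.7 kcal/mol reaction energy at B3LYP/def2-SVP//B3LYP-D3(BJ)/def2-SVP in the gas phase, in electronic energy, between the separate, relaxed molecules of the two sides. In electronic energy in the gas phase, the change from B3LYP-D3(BJ)/def2-SVP to B3LYP/def2-SVP//B3LYP-D3(BJ)/def2-SVP raises the barrier, counted from the separated molecules, by 9.4 kcal/mol.

Now the basis set is the one thing replaced: what comes from B3LYP-D3(BJ)/6-31G(d)? This single point yields a 16.5 kcal/mol barrier at B3LYP-D3(BJ)/6-31G(d)//B3LYP-D3(BJ)/def2-SVP in the gas phase, in electronic energy, above the separated molecules. The two sides are then separated by a -29.7 kcal/mol reaction energy at B3LYP-D3(BJ)/6-31G(d)//B3LYP-D3(BJ)/def2-SVP in the gas phase, in electronic energy, between the separate, relaxed molecules of the two sides.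

On that same basis set, what does M06-2X/6-31G(d) give? The step carries a 19.8 kcal/mol barrier at M06-2X/6-31G(d)//B3LYP-D3(BJ)/def2-SVP in the gas phase, in electronic energy, above the separated molecules. Its two sides differ by a -35.7 kcal/mol reaction energy at M06-2X/6-31G(d)//B3LYP-D3(BJ)/def2-SVP in the gas phase, in electronic energy, between the separate, relaxed molecules of the two sides. In electronic energy in the gas phase, the change from B3LYP-D3(BJ)/def2-SVP to M06-2X/6-31G(d)//B3LYP-D3(BJ)/def2-SVP raises the barrier, counted from the separated molecules, by 2.3 kcal/mol.

Back on def2-SVP, how does PBE0-D3(BJ)/def2-SVP read? The saddle point stands at a 15.6 kcal/mol barrier at PBE0-D3(BJ)/def2-SVP//B3LYP-D3(BJ)/def2-SVP in the gas phase, in electronic energy, above the separated molecules. Beside it comes a -38.2 kcal/mol reaction energy at PBE0-D3(BJ)/def2-SVP//B3LYP-D3(BJ)/def2-SVP in the gas phase, in electronic energy, between the separate, relaxed molecules of the two sides. In electronic energy in the gas phase, the change from B3LYP-D3(BJ)/def2-SVP to PBE0-D3(BJ)/def2-SVP//B3LYP-D3(BJ)/def2-SVP lowers the barrier, counted from the separated molecules, by 1.9 kcal/mol.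

One level remains, ωB97X-D/def2-TZVP, with its own basis set. What does it give? Here the step has a 24.8 kcal/mol barrier at ωB97X-D/def2-TZVP//B3LYP-D3(BJ)/def2-SVP in the gas phase, in electronic energy, above the separated molecules. Across the step lies a -28.4 kcal/mol reaction energy at ωB97X-D/def2-TZVP//B3LYP-D3(BJ)/def2-SVP in the gas phase, in electronic energy, between the separate, relaxed molecules of the two sides. In electronic energy in the gas phase, the change from B3LYP-D3(BJ)/def2-SVP to ωB97X-D/def2-TZVP//B3LYP-D3(BJ)/def2-SVP raises the barrier, counted from the separated molecules, by 7.3 kcal/mol.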